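`c1ccc([C:7]#[N+:1][CH2-:5])cc1.C[CH:3]=[O:2]>>C[C@@H:3]1[C:7](c2ccccc2)=[N:1][CH2:5][O:2]1`

`[CH:7]#[N+:1][CH2-:5].C[CH:3]=[O:2]>>C[C@H:3]1[CH:7]=[N:1][CH2:5][O:2]1`

The pair shown is made of two reactions of a single class: each time, from left to right as drawn, a 1,3-dipolar cycloaddition of a nitrile ylide to a carbonyl group.

The phenyl member and the hydrogen member differ in one group, the group on C7: a phenyl ring in the phenyl member, a hydrogen atom in the hydrogen member. On each left-hand side stand two separate molecules. One is a nitrile ylide, a three-atom chain in which C7 is triply bonded to N1 and N1 is joined to the methylene end C5, with a formal positive charge on N1 and a formal negative charge on C5. The other is an aldehyde whose carbonyl carbon C3 carries a methyl group and is double-bonded to O2. On each right-hand side stands one molecule with no formal charges: a five-membered ring of C3, C7, N1, C5 and O2. Two bonds are present there that the left-hand side lacks: C7-C3 forms, and C5-O2 forms. C3-O2 drops to a single bond, and the carbon-nitrogen triple bond stands as a double bond on the right-hand side. No two atoms bonded on the left-hand side are unbonded on the right-hand side. The varied group sits directly on C7, an atom whose bonds change: at the end of the chain on the left-hand side, and on the ring atom between C3 and N1 on the right-hand side.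

Structures are not part of the comparison: reactants and products are the gas-phase ones in both media; lower means more negative or less positive, and a lower member is named only where the two differ by more than 1.0 kcal/mol; one definition serves both members: right-hand side less left-hand side, taken between the separate, relaxed molecules of the two sides; the four reaction energies are electronic energies, computed at B3LYP-D3(BJ)/def2-SVP.

In the gas phase the phenyl member shows a reaction energy of -56.2 kcal/mol, the hydrogen member one of -54.5 kcal/mol: the phenyl member is lower in reaction energy by 1.7 kcal/mol.

The phenyl member has a reaction energy of -53.9 kcal/mol in a conductor-like polarizable continuum model of acetonitrile, the hydrogen member one of -52.1 kcal/mol, so that the phenyl member lies 1.8 kcal/mol lower.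

Run the hydrogen member's reaction forwards and the phenyl member's backwards, on paper: the energy of that exchange is the hydrogen member's reaction energy less the phenyl member's.

The step from the gas phase to the conductor-like model of acetonitrile changes the reaction energy of the phenyl member by +2.3 kcal/mol and that of the hydrogen member by +2.4 kcal/mol; with its sign, the difference is +1.7 kcal/mol before and +1.8 kcal/mol after the change, 0.1 kcal/mol apart.

From 39 reactions of this class 38 pairs were formed and counted: the median sizes are 2.2 kcal/mol for the shift of a reaction energy and 0.3 kcal/mol for the change of a difference; in eight pairs out of ten the change stays at 0.6 kcal/mol or less; ranking is possible in the gas phase for 26 pairs: in the conductor-like model of acetonitrile the ranking comes out the same in 24, opposite in none, too close to call in 2; the pairs counted for the class include this pair.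

If a further pair from the class is to be judged, no correction is applied: the difference in the gas phase is taken over in the conductor-like model of acetonitrile, and eight times out of ten that misses by 0.6 kcal/mol or less; of the 26 ranked pairs the ranking survives in 24; for a single reaction energy the median shift is 2.2 kcal/mol: at least twice a difference's 0.3 kcal/mol; the accuracy of the continuum model is not what these counts test.

Held against that rule, this pair's difference changes by 0.1 kcal/mol, within the rule's 0.6 kcal/mol; the phenyl member stays the lower member, in the gas phase and in the conductor-like model of acetonitrile.

How often such an estimate holds was counted on some computed cases of the class; for further cases it may hold less often.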